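`O=C(C(F)(F)F)/[CH:4]=[CH:7]\[CH2:8][O:3][C:5]#[N:6]>>O=C(C(F)(F)F)[C@@H:4]([N:6]=[C:5]=[O:3])[CH:7]=[CH2:8]`

`C1CCC(/[CH:4]=[CH:7]\[CH2:8][O:3][C:5]#[N:6])C1>>C1CCC([C@@H:4]([N:6]=[C:5]=[O:3])[CH:7]=[CH2:8])C1`

As drawn, from left to right, either reaction is a [3,3]-sigmatropic rearrangement of an allylic cyanate or thiocyanate to an isocyanate or isothiocyanate.

The reacting atoms are the same six in both: C4, C7, C8, O3, C5 and N6. C8 is a methylene carbon bearing the cyanate oxygen O3, O3 is bonded to C5, and C5 is triple-bonded to N6. On its other side C8 is bonded to C7, and C7 is double-bonded to C4, with the alkene drawn cis. One bond forms, N6-C4, and one breaks, O3-C8. The rest of the drawing adjusts around them: C7-C4 drops to a single bond, C8-C7 rises to a double bond, C5-O3 rises to a double bond, and N6-C5 goes from triple to double.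

The one changed group sits on C4, an atom that gains a bond. In the trifluoroacetyl member, C4 carries a ketone carbonyl whose carbon bears a trifluoromethyl group. In the cyclopentyl member, C4 carries a saturated five-membered carbon ring, attached through a ring carbon. The products are isocyanates: C4 holds N6, a hydrogen, the changed group and a vinyl group made of C7 and C8, while N6, C5 and O3 make up the isocyanate group.

Gaps of 1.0 kcal/mol or less are left uncalled; no structure is optimised anew for the other kind of energy: geometries and harmonic frequencies are those of B3LYP-D3(BJ)/def2-SVP; a barrier means, for both members, the height above the reactant at its lowest located minimum; every barrier below is computed at B3LYP-D3(BJ)/def2-SVP in the gas phase; the zero-point-corrected energy is the electronic energy plus the zero-point energy of the harmonic vibrations.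

In electronic energy the barrier is 16.8 kcal/mol for the trifluoroacetyl member and 15.0 kcal/mol for the cyclopentyl member: the cyclopentyl member has the lower one, by 1.8 kcal/mol.

The trifluoroacetyl member's barrier stands at 15.9 kcal/mol and the cyclopentyl member's at 13.6 kcal/mol in the zero-point-corrected energy: the two lie 2.3 kcal/mol apart, and the cyclopentyl member has the lower barrier.

Between electronic energy and the zero-point-corrected energy the two barriers move by -0.9 kcal/mol (the trifluoroacetyl member) and -1.4 kcal/mol (the cyclopentyl member); the gap, the cyclopentyl member's barrier less the trifluoroacetyl member's, goes from -1.8 kcal/mol to -2.3 kcal/mol: a move of 0.5 kcal/mol.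

Over 206 counted pairs, made of 148 reactions of this class, the sizes of the moves have these medians: 1.1 kcal/mol for a barrier, 0.2 kcal/mol for a gap; for eight of ten gaps the move is 0.3 kcal/mol or less; 141 of the pairs have a gap that is called in electronic energy: in the zero-point-corrected energy the order is kept in 138 of these, turned round in none and too close to call in 3; this pair is one of those counted.

Should a further pair of this class come up, the estimate of the gap in the zero-point-corrected energy is the gap in electronic energy, to within 0.3 kcal/mol in eight cases of ten; the barriers themselves move at least twice as far: 1.1 kcal/mol in the median against 0.2 kcal/mol; what is counted is how the change of the kind of energy carries through a pair, not the error of the harmonic treatment.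

With 0.5 kcal/mol, the move of this pair's gap lies beyond the 0.3 kcal/mol that eight of ten keep; the pair's order holds: the cyclopentyl member has the lower barrier in electronic energy and in the zero-point-corrected energy.

How often such an estimate holds was counted on some computed cases of the class; for further cases it may hold less often.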